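The bonds to be made and broken stand in the reaction as drawn: `[CH:8]#[N+:1][O-:4].FC(F)(F)[N:3]=[CH2:5]>>FC(F)(F)[N:3]1[CH:8]=[N:1][O:4][CH2:5]1`. The step drawn here, read from left to right, is a 1,3-dipolar cycloaddition of a nitrile oxide to an imine. Two bonds form: C8-N3 joins the nitrile oxide carbon to the imine nitrogen, and O4-C5 joins the oxygen to the methylene carbon of the imine. In the nitrile oxide, C8 carries one hydrogen and a triple bond to N1; N1 bears the formal positive charge, and O4, singly bonded to N1, bears the formal negative charge. In the imine, N3 carries a trifluoromethyl group and a double bond to the methylene end C5. C8-N1 is a double bond in the product, and N3-C5 drops to a single bond. The product is a neutral five-membered ring of N3, C8, N1, O4 and C5. All barriers rest on electronic energies from B3LYP-D3(BJ)/def2-SVP; a solvent model enters by single points alone, on the geometries optimised in the gas phase; barriers are heights above the separated molecules. For this step a barrier of 8.7 kcal/mol in the gas phase stands beside one of 10.1 kcal/mol in a conductor-like polarizable continuum model of toluene; the shift with the change of medium is +1.4 kcal/mol. Taking the 73 counted steps of the class together, the median shift of the barrier is +1.1 kcal/mol; eight of ten lie between +0.4 kcal/mol and +1.7 kcal/mol; this step is one of the counted; it lies within that span. Where a further step of this class comes in, the barrier in the gas phase plus 1.1 kcal/mol serves as the estimate of the one in the conductor-like model of toluene, the margin being 0.7 kcal/mol, the span's greatest distance from the median; the margin is as wide as the shift scatters in the class and says nothing of a model's accuracy; more than half of the median shift is margin here (0.7 kcal/mol of 1.1 kcal/mol): the direction carries to a further step, the size much less so. On the present step 8.7 kcal/mol plus 1.1 kcal/mol comes out at 9.8 kcal/mol; in the conductor-like model of toluene the calculation finds 10.1 kcal/mol, a distance of 0.3 kcal/mol, inside the margin; the barrier in the gas phase, left as it is, lies 1.4 kcal/mol from the value computed in the conductor-like model of toluene.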